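On first seeing the structures, the forecaster would ask one thing: what kind of step is this? I write the step down: `F/[CH:1]=[CH:4]/[CH:9]=[CH:8]/CCCC[CH:2]=[CH2:6]>>F[C@H:1]1[CH2:6][C@H:2]2CCCC[C@H:8]2[CH:9]=[CH:4]1`. The step drawn here, read from left to right, is an intramolecular Diels-Alder reaction.

Now I read the drawing, atom by atom. C1 carries the fluorine and starts a diene unit that runs through C4 and C9 to C8. From C8 a tether of four methylene groups leads to C2. C2 and C6 are the terminal alkene. I count what must change. Two bonds form: C8-C2 and C1-C6. C9-C4 rises to a double bond. C8-C9 and C4-C1 each drop to a single bond. C2-C6 drops to a single bond. The product has two six-membered rings that share one bond. All of that comes straight from the drawing, so I commit to it and go on.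

Next comes the forecaster's reasoning, before any number. The forecaster reasoned that the alkene carries no activating group. It concluded that the barrier should sit in the range of unactivated dienes and alkenes. The forecaster thought the tether should lower the entropic cost of the closure. It judged that the fluorine on C1 should raise the reactivity of the diene slightly. Those points were expected to give one figure for the free-energy barrier.

I take the lengths next. The forecaster reasoned that C1-C6 joins the fluorinated diene end to the unsubstituted alkene end. It expected that bond to be the more advanced one and the shorter of the two. The forecaster reasoned that C8-C2 links two secondary carbons inside the closing tether ring. It expected that bond to be somewhat longer. Then comes the shape of the path. The forecaster pictured a central transition state midway along the path.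

I turn to the calculation now, and I begin with the climb. I need a convention for the energies: unless something else is named, an energy here is a free energy (low modes after Grimme, 1 M) at ωB97M-V/def2-TZVP on geometries from B3LYP-D3(BJ)/def2-SVP in the gas phase and a barrier is counted from the minimum at the reactant end of the path. One set of structures, the saddle point and the minima on both sides as optimised at B3LYP-D3(BJ)/def2-SVP, gives a barrier in free energy (low modes after Grimme, 1 M) above the minimum at the reactant end of the path in the gas phase of 16.8 kcal/mol at B3LYP-D3(BJ)/def2-SVP, 15.0 kcal/mol at PBE0-D3(BJ)/def2-SVP, 16.5 kcal/mol at PBE0-D3(BJ)/def2-TZVP, 23.4 kcal/mol at ωB97X-D/def2-TZVP and 22.0 kcal/mol at ωB97M-V/def2-TZVP. The blind forecast of 29.0 kcal/mol for the barrier in free energy (low modes after Grimme, 1 M) above the minimum at the reactant end of the path at ωB97M-V/def2-TZVP//B3LYP-D3(BJ)/def2-SVP in the gas phase turned out 7.0 kcal/mol too high. For the step from end to end, I write down a reaction energy that comes to -39.1 kcal/mol between the minima at the two ends of the path, in free energy (low modes after Grimme, 1 M) at ωB97M-V/def2-TZVP//B3LYP-D3(BJ)/def2-SVP in the gas phase.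

Now I go to the geometry of the saddle point. One forming bond is C8-C2, and the calculation has C8-C2 at 2.31 Å at the transition state. The forecast of 2.32 Å for C8-C2 turned out 0.01 Å too long, which counts as a hit. Its partner in the new ring stands at C1-C6 at 2.24 Å. The forecast of 2.20 Å for C1-C6 turned out 0.04 Å too short, which counts as a hit. I set the pair side by side: C8-C2 at the transition state, 2.31 Å, is longer than C1-C6, 2.24 Å. For comparison, I put down C8-C2 at 1.56 Å at the product end of the path and C1-C6 at 1.54 Å.

Lengths alone leave me short of the electrons, so I move to bond orders and charges. Bond orders are Wiberg bond orders in the IAO basis and charges are IAO charges, at B3LYP-D3(BJ)/def2-SVP. The forming pair shows a bond order of 0.31 for C8-C2 at the transition state and a bond order of 0.34 for C1-C6. Along the diene unit I find a bond order of 1.36 for C9-C4, a bond order of 1.51 for C8-C9 and a bond order of 1.48 for C4-C1. The alkene carries a bond order of 1.56 for C2-C6.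

I check the two ends of C1-C6. C1 shows a charge of 0.15 e on C1 at the reactant end of the path and a charge of 0.17 e on C1 at the transition state. C6 shows a charge of -0.30 e on C6 at the reactant end of the path and a charge of -0.30 e on C6 at the transition state.

One question remains: where on the path does the saddle point stand? The path has a single stage. C1-C6 and C8-C2 are about equally far along at the transition state. C8-C2 has made 32% of its change in bond order at the transition state, and C1-C6 has made 34% of its change in bond order. On average the two forming bonds stand at 33% of their change in bond order. The blind forecast that the transition state would be central does not hold: this is an early transition state.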